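`COc1cccc(-c2ccc[c:8]([N:6]=[N+:3]=[N-:2])[n:1]2)c1`

The azide group stands on C8 of a pyridine ring, directly next to the ring nitrogen N1. On the other side of N1, the neighbouring ring carbon carries a methoxyphenyl group, with the methoxy group meta to the bond between the two rings. Neither that carbon nor the outer ring belongs to the labelled atoms. The azide chain runs from C8 through N6 and N3 to the terminal N2, and as drawn N3 bears a formal positive charge and N2 a formal negative one. The whole step is `COc1cccc(-c2ccc[c:8]([N:6]=[N+:3]=[N-:2])[n:1]2)c1>>COc1cccc(-c2ccc[c:8]3[n:6][n:3][n:2][n:1]23)c1`. Both sides contain the same atoms, so the step is an isomerisation. Reading along the chain shows what happens: N1 and N2 are the two ends of a sequence of five atoms, N1, C8, N6, N3 and N2, so a single new bond between them closes a ring. N1-N2 is that new bond, and no bond breaks. The product is a fused bicycle, a six-membered ring sharing an edge with a five-membered ring of four nitrogens and one carbon. N1 now has three ring neighbours: C8, N2 and the carbon bearing the aryl group. The shared edge is the bond between N1 and C8. The product as drawn carries no formal charges. The aryl group stays on its carbon and now stands next to the fused nitrogen. What remains is the height of the barrier to this closure, a question for the calculation.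

Each number in a solvent rests on single points at the gas-phase geometries, in electronic energy at B3LYP-D3(BJ)/def2-SVP, and is set against the gas phase; the barrier is counted from the minimum at the reactant end of the path; up to 0.5 kcal/mol counts as about the same. For this ring closure the calculation finds a barrier of 20.6 kcal/mol in the gas phase. With the conductor-like model, acetonitrile lowers the barrier by 1.2 kcal/mol; toluene lowers it by 0.6 kcal/mol. With SMD, acetonitrile lowers the barrier by 2.0 kcal/mol; toluene lowers it by 1.2 kcal/mol. For acetonitrile SMD leaves the barrier 0.8 kcal/mol below the conductor-like model's, the larger of the two gaps between the models. Charges are IAO charges. The labelled atoms are the ring nitrogen N1, the ring carbon C8 that bears the azide, and the azide nitrogens N6, N3 and N2, counted outward from C8; at them N1-N2 forms, C8-N6 gains double-bond character and N3-N2 drops in order. At the transition state the labelled atoms bear 0.37 e less charge, signs aside, than at the reactant end of the path. Take 100 steps computed alike whose labelled atoms bear over 0.10 e less charge, signs aside, at the transition state: acetonitrile in the conductor-like model lowers the barrier in 31 of them, leaves it about the same in 35 and raises it in 34; this step is among the 31 with the lower barrier; in SMD acetonitrile lowers this step's barrier.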